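`COC[CH2:5][OH:4].C/[N:1]=[CH:8]/C1OCCO1>>COC[CH:5]=[O:4].C[NH:1][CH2:8]C1OCCO1`

`FC(F)[CH2:5][OH:4].C/[N:1]=[CH:8]/C1OCCO1>>FC(F)[CH:5]=[O:4].C[NH:1][CH2:8]C1OCCO1`

Read from left to right, both reactions drawn here are of one class: each is an uncatalysed transfer of two hydrogens from an alcohol to an imine.

The imine is the same in both reactions: N1 carries a methyl group and is double-bonded to C8, and C8 carries one hydrogen and a five-membered dioxolane ring, attached through the ring carbon that stands between the two ring oxygens. The reacting part of the alcohol is shared as well: C5 is a primary carbinol carbon bearing the hydroxyl oxygen O4 and the hydrogen H5, and O4 bears the hydrogen H4. In both reactions two bonds form, H5-C8 and H4-N1, and two break, H5-C5 and O4-H4. C5-O4 rises to a double bond, and C8-N1 drops to a single bond. The one group that is changed sits directly on C5, an atom whose bond to H5 breaks. In the methoxymethyl member, that group is a methylene carbon bearing a methoxy oxygen; in the difluoromethyl member, it is a carbon bearing one hydrogen and two fluorines. Each reaction gives an aldehyde, with the changed group still on C5, and the same secondary amine, in which N1 bears the methyl group, the former H4 and C8, and C8 bears the former H5 and the dioxolane ring.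

The kind of energy and the medium stay the same throughout: electronic energy, in the gas phase; gaps of 1.0 kcal/mol or less are left uncalled; the energies at both levels rest on the geometries optimised at B3LYP-D3(BJ)/def2-SVP; for either member a barrier is the height above the separated molecules.

For the methoxymethyl member the barrier at B3LYP-D3(BJ)/def2-SVP is 19.6 kcal/mol, for the difluoromethyl member it is 15.2 kcal/mol; the difluoromethyl member's is the lower by 4.4 kcal/mol.

The methoxymethyl member's barrier stands at 26.6 kcal/mol and the difluoromethyl member's at 23.2 kcal/mol at B3LYP-D3(BJ)/def2-TZVP; the difluoromethyl member's is the lower by 3.4 kcal/mol.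

The change from B3LYP-D3(BJ)/def2-SVP to B3LYP-D3(BJ)/def2-TZVP moves the methoxymethyl member's barrier by +7.0 kcal/mol and the difluoromethyl member's by +8.0 kcal/mol; the gap between the two, counted as the difluoromethyl member's barrier less the methoxymethyl member's, changes from -4.4 kcal/mol to -3.4 kcal/mol, by 1.0 kcal/mol.

For the 192 pairs counted in this class, which 189 reactions make up, the sizes of the moves have these medians: 5.8 kcal/mol for a barrier, 0.3 kcal/mol for a gap; for eight of ten gaps the move is 0.8 kcal/mol or less; 103 of the pairs have a gap that is called at B3LYP-D3(BJ)/def2-SVP: at B3LYP-D3(BJ)/def2-TZVP the order is kept in 87 of these, turned round in none and too close to call in 16; the class's count takes in this pair too.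

Should a further pair of this class come up, take the gap at B3LYP-D3(BJ)/def2-SVP as the estimate of the gap at B3LYP-D3(BJ)/def2-TZVP, usually to within 0.8 kcal/mol; a barrier by itself moves by 5.8 kcal/mol in the median, at least twice as far as a gap (0.3 kcal/mol); these numbers leave aside how near either level comes to the truth.

This pair's gap moves by 1.0 kcal/mol, beyond the allowance of 0.8 kcal/mol; the pair's order holds: the difluoromethyl member has the lower barrier at B3LYP-D3(BJ)/def2-SVP and at B3LYP-D3(BJ)/def2-TZVP.

How often such an estimate holds was counted on some computed cases of the class; for further cases it may hold less often.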